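`C[C:9](C#N)=[N+:3]=[N-:5].C[C:1](C)=[N:2]CC#N`

Student: What happens, bond by bond, when this diazo compound meets this imine?

Tutor: Let us begin with the drawing and name the groups, one atom at a time. In the diazo compound, C9 carries a methyl group and a cyano group and is double-bonded to N3, which bears the formal positive charge. N3 is joined to the end atom N5, which bears the formal negative charge. In the imine, C1 carries two methyl groups and is double-bonded to N2, and N2 carries a methylene group with a cyano group on it. Each molecule thus brings one cyano group: the diazo compound has it directly on C9, and the imine has it one methylene group away from N2.

Here is the whole step as drawn, with those labels on the atoms: `C[C:9](C#N)=[N+:3]=[N-:5].C[C:1](C)=[N:2]CC#N>>C[C@:9]1(C#N)[N:3]=[N:5][N:2](CC#N)[C:1]1(C)C`. The step drawn here, read from left to right, is a 1,3-dipolar cycloaddition of a diazo compound to an imine.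

Now read the right-hand side atom by atom. C9 is bonded to C1 and N5 is bonded to N2, so two bonds form: C9-C1 and N5-N2. The atoms C9, N3, N5, N2 and C1 make up a five-membered ring, with N3 and N5 joined by a double bond as drawn. C9 keeps its methyl and cyano groups, C1 keeps its two methyl groups, and N2 keeps its methylene and cyano groups. C9-N3 drops to a single bond, and C1-N2 drops to a single bond.

Two conventions hold from here on. Unless something else is named, barriers are counted from the complex of the two partners and given in electronic energy, in the gas phase, at B3LYP-D3(BJ)/def2-SVP. Bond orders are Wiberg bond orders in the IAO basis and charges are IAO charges. Along the path the bonds change in one stage.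

The atoms to watch are C9 and C1, and N5 and N2. Where does the transition state lie? The transition state is reached at 44% of the stretch of the path in which the bonds change. Look at C9-C1 and N5-N2 there: at 44% of the stretch of the path in which the bonds change, the electronic energy at B3LYP-D3(BJ)/def2-SVP in the gas phase is 29.0 kcal/mol above the complex of the two partners, with C9-C1 at 2.14 Å (bond order 0.43), N5-N2 at 2.04 Å (0.40).

How high is the climb? The calculation arrives at a 29.0 kcal/mol barrier at B3LYP-D3(BJ)/def2-SVP in the gas phase, in electronic energy, above the complex of the two partners. Beside it stands a 30.7 kcal/mol barrier at ωB97M-V/def2-TZVP//B3LYP-D3(BJ)/def2-SVP in the gas phase, in electronic energy, above the complex of the two partners.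

How far have the new bonds come, by bond order, at this transition state? The two forming bonds have made 40% of their change in bond order at the transition state, on average: by that measure (under 40% early, over 60% late) it is central; where it lies on the way, in per cent of the stretch, is another measure.

Then look again at C9-C1 and N5-N2: at 75% of the stretch of the path in which the bonds change, the electronic energy at B3LYP-D3(BJ)/def2-SVP in the gas phase is 15.3 kcal/mol above the complex of the two partners, with C9-C1 at 1.77 Å (bond order 0.81), N5-N2 at 1.72 Å (0.79).

From the point at 75% of that stretch the energy has 25.2 kcal/mol yet to fall to the minimum at the product end of the path. The step has a -9.9 kcal/mol reaction energy at B3LYP-D3(BJ)/def2-SVP in the gas phase, in electronic energy, between the minima at the two ends of the path.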